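Let us put on the board what the forecaster could see, and what not. It had the two drawn reactants, the drawn product, the list of bonds that change, and the question. It had no geometry, no energy and no bond order from any calculation.

The whole reaction is `CO[c:3]1o[cH:1][cH:6][cH:5]1.C/[CH:8]=[CH:4]/C=O>>CO[C@@:3]12O[C@@H:1]([CH:6]=[CH:5]1)[C@H:4](C=O)[C@H:8]2C`. To fix names, partner A is `CO[c:3]1[cH:5][cH:6][cH:1]o1`, which bears C1, C3, C5 and C6, and partner B is `C/[CH:8]=[CH:4]/C=O`, which bears C4 and C8. Partner A is a ring of five atoms with an oxygen in it, and C3 carries the methoxy group while C1 carries only a hydrogen. In partner B, C8 bears the methyl group and C4 bears the aldehyde group. Two bonds form, C3-C8 and C1-C4. In the drawing C5-C6 rises to a double bond, and C8-C4 drops to a single bond. The product is a bicycle bridged by the ring oxygen.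

Now the reasoning from the structures alone. The forecaster reasoned that the methoxy group pushes density toward C1, and that the aldehyde group makes C8 the carbon most ready to accept it. It reasoned that these two atoms do not meet in this pairing, so the polar pull that would let one new bond run away from the other should be missing. The two forming bonds were therefore expected to be rather balanced in length. The forecaster thought that C3-C8 joins two substituted carbons, methyl group against methoxy group, so it expected this contact to be the longer one and C1-C4 somewhat shorter. On the energy, the forecaster argued that the lost polar match and the price of breaking up the ring's cyclic conjugation should put the barrier above that of a matched pairing, though still within reach. The forecaster judged that additions to such rings release only a small amount of energy, so the saddle point should sit midway along the path.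

We turn to the optimised saddle point. The reacting atoms form a ring of six atoms there, in the exo arrangement, with the aldehyde's carbonyl group s-cis to the C8-C4 double bond, and the path runs in one stage. We begin with the bond between the two substituted carbons, where the calculation finds a C3-C8 distance of 1.96 Å at the transition state. The forecast of 2.34 Å for C3-C8 came out 0.38 Å too long. At the other end of the ring the structure has a C1-C4 distance of 2.29 Å. For this second contact, the forecast of 2.18 Å for C1-C4 came out 0.11 Å too short, which counts as a hit. But the guess that C3-C8 would be the longer contact did not hold: it is the shorter one.

How far have the bonds come at that point? A word on the measures: the bond orders are of Wiberg's kind, in the IAO basis and the charges are IAO charges, at B3LYP-D3(BJ)/def2-SVP. By these measures C3-C8 has made 54% of its change in bond order at the transition state, and C1-C4 has made 36% of its change in bond order. For the pair as a whole, the two forming bonds have made 45% of their change in bond order on average. As to where the saddle point lies on the path, the blind forecast that the transition state would be central holds: this is a central transition state.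

Charge also moves between the two molecules: partner A has given up 0.20 e of charge at the transition state.

What remains is the height of the climb. The convention comes before any energy: barriers are counted from the separated molecules; unless something else is named they are given in electronic energy with zero-point energy, in the gas phase, at ωB97X-D/def2-TZVP//B3LYP-D3(BJ)/def2-SVP. We can split the climb into what each molecule pays and what the pair gets back: the 26.1 kcal/mol of electronic energy to distort partner A, the 16.5 kcal/mol of electronic energy to distort partner B and the electronic interaction energy of -26.6 kcal/mol between them add up to the barrier of 16.0 kcal/mol in electronic energy above the separated molecules at B3LYP-D3(BJ)/def2-SVP in the gas phase. Other functionals on the same geometry give us a spread to look at, for instance a barrier in electronic energy with zero-point energy above the separated molecules at M06-2X/def2-TZVP//B3LYP-D3(BJ)/def2-SVP in the gas phase that comes to 22.0 kcal/mol. The reaction as a whole has a -6.9 kcal/mol reaction energy in electronic energy with zero-point energy between the separate, relaxed molecules of the two sides at ωB97X-D/def2-TZVP//B3LYP-D3(BJ)/def2-SVP in the gas phase. The reference value on our board is a barrier in electronic energy with zero-point energy above the separated molecules at ωB97X-D/def2-TZVP//B3LYP-D3(BJ)/def2-SVP in the gas phase that comes to 24.5 kcal/mol. Against that number, the blind forecast of 22.0 kcal/mol for the barrier in electronic energy with zero-point energy above the separated molecules at ωB97X-D/def2-TZVP//B3LYP-D3(BJ)/def2-SVP in the gas phase came out 2.5 kcal/mol too low.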